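The step as drawn is `COC/[C:2](=[C:7](\C)[N-:10][N+:8]#[C:1]C)[CH3:3]>>COC[C:2](/[C:7](C)=[N:10]\[N:8]=[CH:1]\C)=[CH2:3]`. What can be trusted before any energy is named? Only the groups. C1, the nitrile carbon, carries a methyl group and no hydrogen on the left. C7 carries another methyl group and is bonded to N10 and C2. C2 carries a methoxymethyl group and C3, and C3 is a methyl group with three hydrogens, one of them H3. On the right, C3 is a methylene end and C1 carries the former H3.

What has to change, then? H3-C1 forms and H3-C3 breaks. C3-C2 rises to a double bond, C7-N10 rises to a double bond, and C2-C7 drops to a single bond. N8-C1 is drawn triple on the left and double on the right. The step drawn here, read from left to right, is a [1,6] shift of hydrogen from a methyl group, cis to the dipole on the far carbon of the vinyl group, to the nitrile carbon of an N-vinyl nitrile imine, giving an azine. This shift is one of two rival steps of this nitrile imine, and this calculation does not show it to beat the other, ring closure to a 4H-pyrazole.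

What stands behind any energy for this step? The saddle point and the minima on both sides were optimised at B3LYP-D3(BJ)/def2-SVP in the gas phase, and each other level named here is a single point on those structures. For the numbers, unless the sentence names something else, read every energy as electronic energy at B3LYP-D3(BJ)/def2-SVP in the gas phase and every barrier as measured from the reactant at its lowest located minimum.

Three questions are open. How high is the saddle point above the reactant? Where does the product lie? How far does each answer depend on the level?

The calculation finds a barrier of 22.8 kcal/mol in electronic energy above the reactant at its lowest located minimum at B3LYP-D3(BJ)/def2-SVP in the gas phase. For the whole step there is a reaction energy that comes to -21.1 kcal/mol in electronic energy between the reactant and the product, each at its lowest located minimum at B3LYP-D3(BJ)/def2-SVP in the gas phase.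

What part does the dispersion term play in these numbers? Take that term away, and the result is a barrier of 24.4 kcal/mol in electronic energy above the reactant at its lowest located minimum at B3LYP/def2-SVP//B3LYP-D3(BJ)/def2-SVP in the gas phase. Beside it stands a reaction energy that comes to -20.0 kcal/mol in electronic energy between the reactant and the product, each at its lowest located minimum at B3LYP/def2-SVP//B3LYP-D3(BJ)/def2-SVP in the gas phase. At B3LYP-D3(BJ)/def2-SVP, in electronic energy, the D3(BJ) dispersion term lowers the barrier, counted from the reactant at its lowest located minimum, by 1.6 kcal/mol.

Next, the dispersion term stays and the basis set changes: what happens to the answer then? This single point yields a barrier of 21.9 kcal/mol in electronic energy above the reactant at its lowest located minimum at B3LYP-D3(BJ)/6-31G(d)//B3LYP-D3(BJ)/def2-SVP in the gas phase. For the whole step it yields a reaction energy that comes to -23.4 kcal/mol in electronic energy between the reactant and the product, each at its lowest located minimum at B3LYP-D3(BJ)/6-31G(d)//B3LYP-D3(BJ)/def2-SVP in the gas phase. In electronic energy in the gas phase, the change from B3LYP-D3(BJ)/def2-SVP to B3LYP-D3(BJ)/6-31G(d)//B3LYP-D3(BJ)/def2-SVP moves the barrier, counted from the reactant at its lowest located minimum, by 0.9 kcal/mol: the two values count as about the same.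

One test remains, with another functional and another basis set at once. What does that single point report? It reports a barrier of 24.5 kcal/mol in electronic energy above the reactant at its lowest located minimum at M06-2X/6-311+G(d,p)//B3LYP-D3(BJ)/def2-SVP in the gas phase. Beside that comes a reaction energy that comes to -27.0 kcal/mol in electronic energy between the reactant and the product, each at its lowest located minimum at M06-2X/6-311+G(d,p)//B3LYP-D3(BJ)/def2-SVP in the gas phase. In electronic energy in the gas phase, the change from B3LYP-D3(BJ)/def2-SVP to M06-2X/6-311+G(d,p)//B3LYP-D3(BJ)/def2-SVP raises the barrier, counted from the reactant at its lowest located minimum, by 1.7 kcal/mol.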